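`[CH3:7][OH:2].c1cc(C[CH:6]=[O:1])ccn1`

C6, the carbonyl carbon of the aldehyde, carries one hydrogen and a methylene group. On that methylene sits a 4-pyridyl ring in `[O:1]=[CH:6]Cc1ccncc1` and an isopropoxy group, bound through its ether oxygen, in `CC(C)OC[CH:6]=[O:1]`. The varied group thus stands one carbon from C6, and no bond to it changes. The partner in both reactions is methanol, `[CH3:7][OH:2]`, whose C7 carries H7 and whose O2 carries H2. H7-C6 and H2-O1 form, H7-C7 and O2-H2 break, C7-O2 rises to a double bond and C6-O1 drops to a single bond.

The forecaster reasoned that anything making C6 more electrophilic would lower the barrier. It reasoned that the ether oxygen of the isopropoxy group would pull through the single bond. The forecaster expected that pull to make C6 more positive and to steady the charge growing on O1. The forecaster thought the methylene bridge would insulate the 4-pyridyl ring from C6, with only a mild inductive pull left. The forecaster concluded that the isopropoxy member would have the lower barrier, and it guessed a size for the gap.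

What follows is electronic energy at ωB97M-V/def2-TZVP on geometries from B3LYP-D3(BJ)/def2-SVP in the gas phase wherever nothing else is named, with each barrier counted from the separated molecules. The blind forecast that the isopropoxy member would have the lower barrier holds: the barrier in electronic energy above the separated molecules at ωB97M-V/def2-TZVP//B3LYP-D3(BJ)/def2-SVP in the gas phase for the isopropoxy member, 28.4 kcal/mol, is lower than that for the 4-pyridyl member, 29.6 kcal/mol. As for the size of the separation, the blind forecast of 1.5 kcal/mol for the gap by which the isopropoxy member would lie below the other, both barriers taken in electronic energy above the separated molecules at ωB97M-V/def2-TZVP//B3LYP-D3(BJ)/def2-SVP in the gas phase, came out 0.3 kcal/mol too large, which counts as a hit. Set side by side, the barrier in electronic energy above the separated molecules at ωB97M-V/def2-TZVP//B3LYP-D3(BJ)/def2-SVP in the gas phase of the 4-pyridyl member lies 1.2 kcal/mol above that of the isopropoxy member.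

Bond orders are Wiberg bond orders in the IAO basis, at B3LYP-D3(BJ)/def2-SVP. The question at the transition state opens at H7-C6, the forming bond on the carbon nearest the varied group. It goes on to H2-O1 at the carbonyl oxygen, then to H7-C7 and O2-H2, the two bonds that break. The two members are about the same in the mean share of their change in bond order that the four forming and breaking bonds have made, the share of its change in bond order that H7-C6 has made, the share of its change in bond order that H2-O1 has made, the share of its change in bond order that H7-C7 has made, the share of its change in bond order that O2-H2 has made and the synchronicity, all at the transition state. Within each member, at the transition state of the isopropoxy member, H7-C6, H2-O1, H7-C7 and O2-H2 are about equally far along, and H7-C6, H2-O1, H7-C7 and O2-H2 are about equally far along at the transition state of the 4-pyridyl member. Along the path, the transition state is central in both members.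

The step ends in formaldehyde, `C=O`, with the alcohol `OCCc1ccncc1` in the 4-pyridyl member and `CC(C)OCCO` in the isopropoxy member. The reaction energy in electronic energy between the separate, relaxed molecules of the two sides at ωB97M-V/def2-TZVP//B3LYP-D3(BJ)/def2-SVP in the gas phase for the isopropoxy member, 0.9 kcal/mol, is lower than that for the 4-pyridyl member, 2.9 kcal/mol.

A second pair of barriers comes from the level used for the geometries. The barrier in electronic energy above the separated molecules at B3LYP-D3(BJ)/def2-SVP in the gas phase for the 4-pyridyl member, 20.9 kcal/mol, is higher than that for the isopropoxy member, 19.5 kcal/mol.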